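Start with the groups on the reacting atoms, as you see them drawn in `C=C[N:7]=[N+:1]=[N-:5].C[C:8]([N+](=O)[O-])=[CH2:3]>>C=C[N:7]1[N:1]=[N:5][CH2:3][C@@:8]1(C)[N+](=O)[O-]`. The step drawn here, read from left to right, is a 1,3-dipolar cycloaddition of an azide to an alkene. What sits on the azide `C=C[N:7]=[N+:1]=[N-:5]`? Its three nitrogens form a chain, N7, N1, N5, and N7 carries a vinyl group, which places a carbon-carbon double bond right next to a reacting atom. N1 bears the formal positive charge and N5 the formal negative charge. N5 is the open end of the chain, with no substituent on it. And the alkene `[CH2:3]=[C:8](C)[N+](=O)[O-]`? Its double bond joins C8 and C3. C3 is a methylene end, with two hydrogens. C8 carries a methyl group and a nitro group, so both substituents of this alkene stand on one carbon.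

Which bonds have to change? Two new bonds form, one at each end of the azide chain. N7-C8 joins the nitrogen bearing the vinyl group to the carbon bearing the methyl and nitro groups. N5-C3 joins the open end of the chain to the methylene end. In the same step, N7-N1 drops to a single bond, and C8-C3 drops to a single bond.

What do you have in the product `C=C[N:7]1[N:1]=[N:5][CH2:3][C@@:8]1(C)[N+](=O)[O-]`? It has a five-membered ring of N7, N1, N5, C3 and C8, with a double bond between N1 and N5 and the formal charges on those two atoms gone. N7 now bears the vinyl group and two ring bonds. C8 now holds N7, C3, the methyl group and the nitro group, four different neighbours.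

On geometries from B3LYP-D3(BJ)/def2-SVP throughout: electronic energies in the gas phase, with barriers from the separated molecules. The barrier of this step: 19.7 kcal/mol at B3LYP/def2-SVP; 12.3 kcal/mol at B3LYP-D3(BJ)/def2-SVP; the move, -7.4 kcal/mol. Over 443 steps of the class, computed alike, that change has a median of -7.8 kcal/mol; its middle eight tenths run from -9.4 kcal/mol to -6.3 kcal/mol: this step lies inside that span. What to allow for on a next step of this class computed alike: 1.6 kcal/mol around the barrier at B3LYP/def2-SVP with the class's median added, as in eight of ten or more of these steps. On this step itself 19.7 kcal/mol with the median added gives 11.9 kcal/mol, 0.4 kcal/mol from the 12.3 kcal/mol at B3LYP-D3(BJ)/def2-SVP: within that allowance.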